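I start with what is drawn: `C/[N+:3]([O-:9])=[CH:5]/c1cccc(Cl)c1.C[C:1]#[C:7]C(F)(F)F>>C[N:3]1[O:9][C:1](C)=[C:7](C(F)(F)F)[C@H:5]1c1cccc(Cl)c1`. C5 carries one hydrogen and a meta-chlorophenyl ring. N3 carries a methyl group and a formal positive charge. O9 sits on N3 with a formal negative charge. On the alkyne, C1 carries a methyl group. C7 carries a trifluoromethyl group. Now the bonds. C5-C7 forms. O9-C1 forms. That makes two new bonds. C5-N3 drops to a single bond. C7-C1 goes from triple to double as drawn. The product holds a ring of five atoms: N3, O9, C1, C7 and C5.

The step drawn here, read from left to right, is a 1,3-dipolar cycloaddition of a nitrone to an alkyne.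

What should the climb cost? The forecaster reasoned that bending the linear triple bond would cost energy. It thought the trifluoromethyl group would lower the empty orbital of the alkyne. The forecaster judged that this group would not lower the barrier dramatically. The meta-chlorophenyl ring should slightly dampen the nucleophilicity of C5. Then the whole step. The forecaster reasoned that trading the alkyne pi bond and the nitrone pi system for two sigma bonds would be strongly exothermic. It assumed that bare electronic energies would exaggerate this.

Now I need numbers. The level is ωB97M-V/def2-TZVP//B3LYP-D3(BJ)/def2-SVP in the gas phase, the energies are given in electronic energy and a barrier is counted from the separated molecules, unless something else is named.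

I take the barrier first. The calculation sets the climb at a barrier of 9.7 kcal/mol at ωB97M-V/def2-TZVP//B3LYP-D3(BJ)/def2-SVP in the gas phase, in electronic energy, above the separated molecules. The blind forecast of 15.0 kcal/mol for the barrier in electronic energy above the separated molecules at ωB97M-V/def2-TZVP//B3LYP-D3(BJ)/def2-SVP in the gas phase was 5.3 kcal/mol too high.

I keep the saddle point and change the kind of energy. Next comes a barrier of 10.4 kcal/mol at ωB97M-V/def2-TZVP//B3LYP-D3(BJ)/def2-SVP in the gas phase, in electronic energy with zero-point energy, above the separated molecules. Enthalpy brings a barrier of 10.1 kcal/mol at ωB97M-V/def2-TZVP//B3LYP-D3(BJ)/def2-SVP in the gas phase, in enthalpy, above the separated molecules. Then I reach free energy, where the calculation has a barrier of 22.0 kcal/mol at ωB97M-V/def2-TZVP//B3LYP-D3(BJ)/def2-SVP in the gas phase, in free energy (harmonic, 1 atm), above the separated molecules.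

The soft vibrations need a word. In the treatment after Grimme, each vibration's entropy lies between that of a harmonic oscillator and that of a free rotor, and the softer the vibration, the closer to the rotor, while zero-point energy and enthalpy stay harmonic. That treatment yields a barrier of 23.8 kcal/mol at ωB97M-V/def2-TZVP//B3LYP-D3(BJ)/def2-SVP in the gas phase, in free energy (low modes after Grimme, 1 atm), above the separated molecules.

I switch the standard state now. The harmonic treatment comes to a barrier of 20.1 kcal/mol at ωB97M-V/def2-TZVP//B3LYP-D3(BJ)/def2-SVP in the gas phase, in free energy (harmonic, 1 M), above the separated molecules. The treatment after Grimme arrives at a barrier of 21.9 kcal/mol at ωB97M-V/def2-TZVP//B3LYP-D3(BJ)/def2-SVP in the gas phase, in free energy (low modes after Grimme, 1 M), above the separated molecules.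

Next I hold the geometries and swap the method. Side by side, the barrier in electronic energy above the separated molecules in the gas phase, always with the saddle point and the minima on both sides as optimised at B3LYP-D3(BJ)/def2-SVP, comes to 5.6 kcal/mol at B3LYP-D3(BJ)/def2-SVP, 11.3 kcal/mol at B3LYP-D3(BJ)/def2-TZVP, 4.8 kcal/mol at PBE0-D3(BJ)/def2-SVP, 10.7 kcal/mol at ωB97X-D/6-311+G(d,p) and 9.7 kcal/mol at ωB97M-V/def2-TZVP. I check each one against the method of the geometry. Set against B3LYP-D3(BJ)/def2-SVP, B3LYP-D3(BJ)/def2-TZVP//B3LYP-D3(BJ)/def2-SVP raises the barrier, counted from the separated molecules, by 5.7 kcal/mol; both barriers are in electronic energy in the gas phase. Set against B3LYP-D3(BJ)/def2-SVP, ωB97X-D/6-311+G(d,p)//B3LYP-D3(BJ)/def2-SVP raises the barrier, counted from the separated molecules, by 5.1 kcal/mol; both barriers are in electronic energy in the gas phase. Set against B3LYP-D3(BJ)/def2-SVP, PBE0-D3(BJ)/def2-SVP//B3LYP-D3(BJ)/def2-SVP moves the barrier, counted from the separated molecules, by 0.8 kcal/mol: the two values count as about the same; both barriers are in electronic energy in the gas phase.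

Where does the step lead? The path ends with a reaction energy of -44.4 kcal/mol at ωB97M-V/def2-TZVP//B3LYP-D3(BJ)/def2-SVP in the gas phase, in electronic energy, between the minima at the two ends of the path. The same path shows a reaction energy of -38.0 kcal/mol at B3LYP-D3(BJ)/def2-SVP in the gas phase, in electronic energy, between the minima at the two ends of the path. The calculation also has a reaction energy of -53.5 kcal/mol at ωB97M-V/def2-TZVP//B3LYP-D3(BJ)/def2-SVP in the gas phase, in electronic energy, between the separate, relaxed molecules of the two sides. The blind forecast of -42.0 kcal/mol for the reaction energy in electronic energy between the separate, relaxed molecules of the two sides at ωB97M-V/def2-TZVP//B3LYP-D3(BJ)/def2-SVP in the gas phase was 11.5 kcal/mol too high.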